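Let us start with the ring of six reacting atoms at the saddle point of `C[C:7](C)([CH3:4])[CH2:6]/[N:9]=[CH:3]\N>>C[C:7](C)=[CH2:4].N[CH2:3][N:9]=[CH2:6]`: going round it, we meet C3, H4, C4, C7, C6 and N9. Two bonds break, C4-H4 and C7-C6, and one new bond forms, C3-H4. H4 begins on C4, one of three methyl carbons on C7, and ends on C3, the carbon that bears the amino group. C7-C4 rises to a double bond. C6-N9 rises to a double bond as well. C3-N9 drops to a single bond. On the right of the arrow, C7 and C4 leave as one molecule with the two remaining methyl groups; the other molecule keeps N9 between C6 and C3, with the amino group still on C3.

We have the saddle point and the minima on both sides optimised at B3LYP-D3(BJ)/def2-SVP, and we treat B3LYP/def2-SVP and ωB97M-V/def2-TZVP as single points on those geometries. What does the barrier of this step come to at each of these levels? How far apart do the numbers lie? And what is the energy between the two ends of the path?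

Unless something else is named, an energy here is an electronic energy at B3LYP-D3(BJ)/def2-SVP in the gas phase, and a barrier is counted from the minimum at the reactant end of the path. Our first two levels carry the same name apart from the dispersion term. At B3LYP-D3(BJ)/def2-SVP, in electronic energy, the D3(BJ) dispersion term lowers the barrier, counted from the minimum at the reactant end of the path, by 1.3 kcal/mol. The third level has another functional and another basis set. Set against B3LYP-D3(BJ)/def2-SVP, ωB97M-V/def2-TZVP//B3LYP-D3(BJ)/def2-SVP raises the barrier, counted from the minimum at the reactant end of the path, by 5.9 kcal/mol, both in electronic energy in the gas phase.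

Now we write up the barriers themselves, keeping the levels in that order. In the calculation, the barrier in electronic energy above the minimum at the reactant end of the path in the gas phase, always with the saddle point and the minima on both sides as optimised at B3LYP-D3(BJ)/def2-SVP, comes to 64.7 kcal/mol at B3LYP-D3(BJ)/def2-SVP, 66.0 kcal/mol at B3LYP/def2-SVP and 70.6 kcal/mol at ωB97M-V/def2-TZVP.

Then the reaction energies, one molecule on the left against two on the right. The calculation gives a reaction energy of 31.5 kcal/mol in electronic energy between the minima at the two ends of the path at B3LYP-D3(BJ)/def2-SVP in the gas phase. Beside it on the board we write a reaction energy of 30.1 kcal/mol in electronic energy between the minima at the two ends of the path at B3LYP/def2-SVP//B3LYP-D3(BJ)/def2-SVP in the gas phase. The third entry is a reaction energy of 31.4 kcal/mol in electronic energy between the minima at the two ends of the path at ωB97M-V/def2-TZVP//B3LYP-D3(BJ)/def2-SVP in the gas phase.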